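In `N#Cc1cccc([N:4]=[N+:9]=[N-:3])c1.N#CC[CH:1]=[CH2:8]>>N#CC[C@@H:1]1[N:4](c2cccc(C#N)c2)[N:9]=[N:3][CH2:8]1` the bonds to be made are N4-C1 and N3-C8. Nothing is drawn as broken outright: N4-N9 drops to a single bond, and C1-C8 drops to a single bond. The structures show what each atom brings. N4 carries the aromatic ring with its cyano group, N9 stands between N4 and N3, and N3 is the terminal nitrogen. N9 has a formal positive charge and N3 a formal negative charge; both are neutral in the product. C1 bears the chain that ends in a cyano group, and C8 is the methylene end of the alkene. N4 joins C1 and N3 joins C8, so the product holds a five-membered ring of C1, N4, N9, N3 and C8, with a double bond between N9 and N3. Both cyano groups appear unchanged on the two sides.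

As drawn, from left to right, this step is a 1,3-dipolar cycloaddition of an azide to an alkene.

The saddle point and the minima on both sides were optimised at B3LYP-D3(BJ)/def2-SVP in the gas phase, and at the saddle point the reacting atoms form a ring of five atoms. Every other level in this paragraph is a single point on those geometries. How high is the saddle point, what energy lies between the two sides, and how far do these numbers differ from level to level? Unless something else is named, barriers are counted from the separated molecules and given in electronic energy, in the gas phase, at B3LYP-D3(BJ)/def2-SVP. The level of the optimisation gives an 11.6 kcal/mol barrier above the separated molecules, in electronic energy at B3LYP-D3(BJ)/def2-SVP in the gas phase. Between the two sides the calculation has a -28.3 kcal/mol reaction energy between the separate, relaxed molecules of the two sides, in electronic energy at B3LYP-D3(BJ)/def2-SVP in the gas phase.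

What part of that barrier belongs to the dispersion term? At B3LYP-D3(BJ)/def2-SVP, in electronic energy, the D3(BJ) dispersion term lowers the barrier, counted from the separated molecules, by 9.3 kcal/mol. The level that leaves this term out is B3LYP/def2-SVP. Its saddle point carries a 20.9 kcal/mol barrier above the separated molecules, in electronic energy at B3LYP/def2-SVP//B3LYP-D3(BJ)/def2-SVP in the gas phase. For the two sides it has a -21.1 kcal/mol reaction energy between the separate, relaxed molecules of the two sides, in electronic energy at B3LYP/def2-SVP//B3LYP-D3(BJ)/def2-SVP in the gas phase.

Another functional on the same basis set comes with PBE0-D3(BJ)/def2-SVP. Its saddle point carries an 11.6 kcal/mol barrier above the separated molecules, in electronic energy at PBE0-D3(BJ)/def2-SVP//B3LYP-D3(BJ)/def2-SVP in the gas phase. Between the two sides lies a -36.1 kcal/mol reaction energy between the separate, relaxed molecules of the two sides, in electronic energy at PBE0-D3(BJ)/def2-SVP//B3LYP-D3(BJ)/def2-SVP in the gas phase. Set against B3LYP-D3(BJ)/def2-SVP, PBE0-D3(BJ)/def2-SVP//B3LYP-D3(BJ)/def2-SVP moves the barrier, counted from the separated molecules, by 0.0 kcal/mol: the two values count as about the same; both barriers are in electronic energy in the gas phase.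

With a change of both functional and basis set, the saddle point carries a 20.4 kcal/mol barrier above the separated molecules, in electronic energy at M06-2X/def2-TZVP//B3LYP-D3(BJ)/def2-SVP in the gas phase. For the two sides the calculation has a -27.7 kcal/mol reaction energy between the separate, relaxed molecules of the two sides, in electronic energy at M06-2X/def2-TZVP//B3LYP-D3(BJ)/def2-SVP in the gas phase. Set against B3LYP-D3(BJ)/def2-SVP, M06-2X/def2-TZVP//B3LYP-D3(BJ)/def2-SVP raises the barrier, counted from the separated molecules, by 8.8 kcal/mol; both barriers are in electronic energy in the gas phase.

The remaining level, with a basis set of its own, is ωB97X-D/6-311+G(d,p). Its saddle point carries a 16.6 kcal/mol barrier above the separated molecules, in electronic energy at ωB97X-D/6-311+G(d,p)//B3LYP-D3(BJ)/def2-SVP in the gas phase. Between the two sides lies a -32.2 kcal/mol reaction energy between the separate, relaxed molecules of the two sides, in electronic energy at ωB97X-D/6-311+G(d,p)//B3LYP-D3(BJ)/def2-SVP in the gas phase. Set against B3LYP-D3(BJ)/def2-SVP, ωB97X-D/6-311+G(d,p)//B3LYP-D3(BJ)/def2-SVP raises the barrier, counted from the separated molecules, by 5.0 kcal/mol; both barriers are in electronic energy in the gas phase.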